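The question is how this step runs, bond by bond, and how high its barrier is: `FC(F)(F)C(F)(F)[CH:2]=[CH2:7].C1CC1[C:5](=[O:1])[O:10][OH:3]>>FC(F)(F)C(F)(F)[C@@H:2]1[CH2:7][O:3]1.C1CC1[C:5]([OH:1])=[O:10]`.

C2 carries a pentafluoroethyl group and one hydrogen, while C7 is the methylene end of the double bond C7-C2. In the peracid, O3 bears H3 and is joined to O10, and O10 is bonded to C5, which also holds the carbonyl oxygen O1 and the cyclopropyl ring. Three bonds must form, C7-O3, C2-O3 and H3-O1, and two must break, O3-H3 and O3-O10. C7-C2 drops to a single bond, C5-O1 drops to a single bond and O10-C5 rises to a double bond. As drawn, from left to right, this step is an epoxidation of an alkene by a peracid (the Prilezhaev reaction). Progress of a bond is judged here by its order, and by bond order is meant the Wiberg bond order in the IAO basis.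

The forecaster reasoned that the perfluoroalkyl group on C2 would make the alkene a poor nucleophile toward the electrophilic oxygen O3. It expected a barrier above that of a simple alkyl-substituted alkene. It reasoned that positive charge would be destabilized at C2, so it expected C7-O3 to run ahead of C2-O3, but this reasoning is backwards, since an electrophile that bonds first to C7 leaves the positive charge on C2. It expected the deactivated alkene to give a transition state later than usual, and it judged that transition state central. It expected one smooth stage through a single transition state.

Now the path, from the reactant end. Unless something else is named, an energy here is an electronic energy at B3LYP-D3(BJ)/def2-SVP in the gas phase, and a barrier is counted from the complex of the two partners.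

Where does the transition state lie? The transition state comes at 52% of the stretch of the path in which the bonds change. The blind forecast that the transition state would be central does not hold: judged by how far the bond changes have come at the transition state, 34% on average (under 40% early, over 60% late), the transition state is early; the per cent of the stretch says where it lies on the way, which is another measure. The atom to watch is O3, with its bonds to C7, C2, H3 and O10: at 52% of the stretch of the path in which the bonds change the electronic energy at B3LYP-D3(BJ)/def2-SVP in the gas phase is 24.9 kcal/mol above the complex of the two partners, with C7-O3 at 1.97 Å (bond order 0.38), C2-O3 at 2.01 Å (0.35), H3-O1 at 1.50 Å (0.22), O3-H3 at 1.04 Å (0.65), O3-O10 at 1.86 Å (0.50). C7-O3 and C2-O3 are about equally far along at the transition state.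

How high is the barrier? In the calculation it comes out as a barrier of 34.1 kcal/mol in electronic energy above the complex of the two partners at ωB97M-V/def2-TZVP//B3LYP-D3(BJ)/def2-SVP in the gas phase. The path's own figure is a barrier of 24.9 kcal/mol in electronic energy above the complex of the two partners at B3LYP-D3(BJ)/def2-SVP in the gas phase. The blind forecast of 22.0 kcal/mol for the barrier in electronic energy above the complex of the two partners at B3LYP-D3(BJ)/def2-SVP in the gas phase lies 2.9 kcal/mol under the calculated value.

In what sequence do the bonds change? Along the path H3-O1 lags behind O3-O10. In figures, O3-O10 is half changed at 53% of the stretch of the path in which the bonds change, and H3-O1 is half changed at 73% of that stretch. The blind forecast that C7-O3 would change before C2-O3 along the path stays open: the calculation does not settle it. For the shape of the path, the forecast that the path would run in one stage holds: along the path the bonds change in one stage.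

Turn now to H3, between O3 and O1: at 100% of the stretch of the path in which the bonds change the electronic energy at B3LYP-D3(BJ)/def2-SVP in the gas phase is 19.4 kcal/mol below the complex of the two partners, with C7-O3 at 1.57 Å (bond order 0.88), C2-O3 at 1.61 Å (0.85), H3-O1 at 1.00 Å (0.71), O3-H3 at 1.59 Å (0.15), O3-O10 at 2.25 Å (0.04). At 100% of that stretch the path is not yet at its end: the energy there lies 33.8 kcal/mol above the minimum at the product end of the path. The calculation gives a -53.2 kcal/mol reaction energy in electronic energy between the minima at the two ends of the path at B3LYP-D3(BJ)/def2-SVP in the gas phase.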